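The bonds to be made and broken are named by the labels of the reaction `C/[C:2]([CH-:7][N+:9]#[C:1]c1cccc(C#N)c1)=[N:5]\C1CC1>>C[c:2]1[cH:7][n:9][c:1](-c2cccc(C#N)c2)[n:5]1C1CC1`. As drawn, from left to right, this step is a ring closure of a C-imidoyl nitrile ylide to an imidazole. C1-N5 is the one bond that forms. On the left side stands a single open-chain molecule, in which the labelled atoms run in the sequence N5, C2, C7, N9, C1, with N5 and C1 at the two ends. C1 carries a phenyl ring, and that ring bears a cyano group meta to C1. N5 carries a cyclopropyl group, and C2 a methyl group. The formal charges of this molecule stand inside the chain: minus on C7, which bears one hydrogen, and plus on N9. Between C1 and N9 the drawing has a triple bond, and between C2 and N5 a double bond. On the right side stands a single molecule again, an imidazole with a five-membered ring, and it carries no formal charge. At the new bond, C1 is two-connected on the left, its partners being N9 and the phenyl ring, and three-connected on the right, with N5 as the added partner. N5 is two-connected on the left, to C2 and the cyclopropyl group, and three-connected on the right. No drawn bond breaks. C1-N9 drops to a double bond, C2-N5 drops to a single bond, and C7-C2 rises to a double bond. Both reaction energies are differences between the reactant and the product, each at its lowest located minimum, product side less reactant side; the level is B3LYP-D3(BJ)/def2-SVP in the gas phase, for geometries and harmonic frequencies too; the class is one in which one molecule becomes another; the free energies refer to 298.15 K and to ideal gases at 1 atm each; by the entropy term is meant minus the temperature times the step's change of entropy: plus where entropy falls, minus where it rises. This step has an electronic reaction energy of -58.7 kcal/mol; in free energy it stands at -53.5 kcal/mol: a correction of +5.2 kcal/mol. Zero-point energy and thermal enthalpy give +2.0 kcal/mol of the correction, the entropy term +3.2 kcal/mol. Whatever the class, over 17,607 computed steps in which one molecule becomes another, the largest with 26 non-hydrogen atoms, the corrections centre on a median of +0.1 kcal/mol, with four in five between -1.6 kcal/mol and +3.1 kcal/mol; so the rule by the count of molecules reads, for a step of no known class: its electronic reaction energy unchanged, with 3.0 kcal/mol as the margin. The 77 steps counted for this class have their median correction at +4.9 kcal/mol, and four in five of the corrections lie between +3.8 kcal/mol and +5.8 kcal/mol; this step lies inside that range. The class's own rule puts the reaction energy in free energy of a further step of the class at its electronic reaction energy plus 4.9 kcal/mol, margin 1.1 kcal/mol (that range's widest reach from the median: at least four in five of the counted corrections are inside that margin); neither margin says how accurate a reaction energy is at this level: each measures the spread of the correction. This step by the count of molecules: -58.7 kcal/mol unchanged, against -53.5 kcal/mol from the calculation, a gap of 5.2 kcal/mol, outside the count's margin of 3.0 kcal/mol. With the class known, -58.7 kcal/mol plus 4.9 kcal/mol comes to -53.8 kcal/mol, which leaves 0.3 kcal/mol to the computed -53.5 kcal/mol, inside the class's margin of 1.1 kcal/mol; the nearer estimate is the class's. With the geometries unchanged, a better level, ωB97M-V/def2-TZVP, gives this step an electronic reaction energy of -66.4 kcal/mol.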